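`Br[C:3]([CH:5]=[CH2:6])=[CH2:9].FC(F)[CH:4]=[O:2]`

What does putting a tert-butyl group in place of the bromine on C3 do to this ring closure?

Start with the drawing, `Br[C:3]([CH:5]=[CH2:6])=[CH2:9].FC(F)[CH:4]=[O:2]>>FC(F)[C@@H:4]1[CH2:6][CH:5]=[C:3](Br)[CH2:9][O:2]1`. The diene `[CH2:6]=[CH:5][C:3](=[CH2:9])Br` has a bromine on C3, one of its two inner carbons. The aldehyde `[O:2]=[CH:4]C(F)F` has a difluoromethyl group on C4, its carbonyl carbon. The second member has a tert-butyl group at the same place, in the diene `[CH2:6]=[CH:5][C:3](=[CH2:9])C(C)(C)C`, and its aldehyde partner stays the same. Two bonds form: C6-C4 joins the far end of the diene to the aldehyde carbon, and C9-O2 joins the methylene end on C3 to the oxygen. C3 itself gains no new partner, but it is joined directly to C9, a reacting atom. In the product `FC(F)[C@@H:4]1[CH2:6][CH:5]=[C:3](Br)[CH2:9][O:2]1`, the ring holds six atoms. There C5-C3 is a double bond, while C6-C5, C3-C9 and C4-O2 are single bonds. We compare the exo transition state in each member.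

The forecaster reasoned that the difluoromethyl group would make the aldehyde a willing partner for a diene able to offer electrons. The outcome should then hang on how much electron density the diene could offer and how readily it could reach the s-cis shape. The forecaster thought that a tert-butyl group on C3 would give electron density to the diene and would favour that shape. The forecaster thought that a bromine on C3 would pull electron density away and would do less for that shape. The forecaster concluded that the tert-butyl member would have the lower barrier, and it judged the size of the gap between the two.

Energies are given in electronic energy at ωB97M-V/def2-TZVP//B3LYP-D3(BJ)/def2-SVP in the gas phase and a barrier is counted from the separated molecules, unless something else is named. The blind forecast that the tert-butyl member would have the lower barrier holds: the barrier in electronic energy above the separated molecules at ωB97M-V/def2-TZVP//B3LYP-D3(BJ)/def2-SVP in the gas phase for the tert-butyl member, 17.7 kcal/mol, is lower than that for the bromo member, 21.3 kcal/mol. On the size of the difference, the blind forecast of 2.0 kcal/mol for the gap by which the tert-butyl member would lie below the other, both barriers taken in electronic energy above the separated molecules at ωB97M-V/def2-TZVP//B3LYP-D3(BJ)/def2-SVP in the gas phase, came out 1.6 kcal/mol too small, which counts as a hit. Stated from one member to the other, the barrier in electronic energy above the separated molecules at ωB97M-V/def2-TZVP//B3LYP-D3(BJ)/def2-SVP in the gas phase of the tert-butyl member lies 3.6 kcal/mol below that of the bromo member.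

Now look inside the two transition states. Charges are IAO charges and bond orders are Wiberg bond orders in the IAO basis, at B3LYP-D3(BJ)/def2-SVP. The varied group stands next to C9, and the partner of C9 in the new bond is O2, so look at that oxygen. The calculation has a charge of -0.42 e on O2 at the transition state of the bromo member, beside a charge of -0.44 e on O2 at the transition state of the tert-butyl member. For the two forming bonds and the carbons they join, the two members are about the same in the mean share of their change in bond order that the two forming bonds have made, the charge on C6, the charge on C9, the charge on C4 and the synchronicity, all at the transition state. As for the position along the path, the transition state is early in both members.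

Then comes the far end of the step, the ring as drawn in the product. Here the reaction energy in electronic energy between the separate, relaxed molecules of the two sides at ωB97M-V/def2-TZVP//B3LYP-D3(BJ)/def2-SVP in the gas phase for the tert-butyl member, -36.9 kcal/mol, is lower than that for the bromo member, -34.6 kcal/mol.

Finally, with the energies taken at the method used for the geometries, the barrier in electronic energy above the separated molecules at B3LYP-D3(BJ)/def2-SVP in the gas phase for the tert-butyl member, 9.6 kcal/mol, is lower than that for the bromo member, 14.4 kcal/mol.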